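We put the step on the board as drawn: `N#Cc1cccc([C:6]#[N+:7][O-:1])c1.CO[C:2]#[C:5]C>>CO[c:2]1[o:1][n:7][c:6](-c2cccc(C#N)c2)[c:5]1C`. The forecaster's first thought on these structures was that the substituents would decide how synchronous the step would be. As drawn, from left to right, this step is a 1,3-dipolar cycloaddition of a nitrile oxide to an alkyne. Partner A is `N#Cc1cccc([C:6]#[N+:7][O-:1])c1`, which bears O1, C6 and N7, and partner B is `C[C:5]#[C:2]OC`, which bears C2 and C5. In the drawing, C6 carries the aryl ring with its cyano group, C2 carries the methoxy group and C5 carries the methyl group. Two bonds form, C6-C5 and O1-C2, and they close a ring of five atoms.

Now we follow the forecaster's argument along the board. The forecaster reasoned that the methoxy group would push electron density through the triple bond onto C5. It thought that C5 would then be the nucleophilic end of the alkyne. The forecaster judged that C6 would be the electrophilic end of partner A, made more so by the cyano group on the ring. The pairing of C5 with C6 should therefore be the charge-matched one. O1 and C2 were expected to be the less willing pair. The forecaster pictured a clearly asynchronous transition state, with a short carbon-carbon distance and a long carbon-oxygen distance.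

For the height of the climb, the forecaster argued that a donor-acceptor match of this kind should lower the barrier. It expected some cost in bending the linear alkyne and in the conjugation lost by the aryl group of partner A. The forecaster inferred its figure for the barrier above the complex from this balance. The forecaster reasoned that the step should be strongly exothermic, so the transition state should resemble the reactants. It concluded that the transition state would be early.

Now we open the calculation, and we take the geometry before anything else. The optimised transition state has a C6-C5 distance of 2.20 Å at the transition state. The forecast of 2.15 Å for C6-C5 turned out 0.05 Å too short, which counts as a hit. For the other new bond, the same structure has an O1-C2 distance of 2.59 Å. The forecast of 2.45 Å for O1-C2 turned out 0.14 Å too short, which counts as a hit. For scale, we write beside these the product, which has a C6-C5 distance of 1.44 Å at the product end of the path and an O1-C2 distance of 1.34 Å.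

We turn to the bonds themselves, and the charges are IAO charges and the bond orders are of Wiberg's kind, in the IAO basis, at B3LYP-D3(BJ)/def2-SVP. The computed structure carries C6-C5 with a bond order of 0.27 at the transition state and O1-C2 with a bond order of 0.14. C6-C5 has covered 22% of the way to its product bond order, and O1-C2 has covered 12% of the way to its product bond order. Taking the pair as one, on average the two forming bonds stand at 17% of their change in bond order. On the look of this structure, the blind forecast that the transition state would be early holds: this is an early transition state. Along the path C6-C5 changes before O1-C2, and the path has a single stage. The bonds already present in the partners stand at N7-O1 with a bond order of 1.39 at the transition state, C6-N7 with a bond order of 2.08 and C5-C2 with a bond order of 2.40.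

That leaves the energy, and we fix our terms on the board: unless something else is named, barriers are counted from the complex of the two partners and given in electronic energy, in the gas phase, at ωB97M-V/def2-TZVP//B3LYP-D3(BJ)/def2-SVP. We begin with the frontier orbitals, where the gap from the HOMO of partner A to the LUMO of partner B at B3LYP-D3(BJ)/def2-SVP, 8.5 eV, is larger than the gap from the HOMO of partner B to the LUMO of partner A at B3LYP-D3(BJ)/def2-SVP, 3.9 eV. Next we look at what each partner pays in shape, and the electronic distortion energy of partner A at B3LYP-D3(BJ)/def2-SVP in the gas phase, 18.1 kcal/mol, is larger than that of partner B, 8.9 kcal/mol. We split the climb into distortion and interaction, and the 18.1 kcal/mol of electronic energy to distort partner A, the 8.9 kcal/mol of electronic energy to distort partner B and the electronic interaction energy of -16.6 kcal/mol between them add up to the barrier of 10.4 kcal/mol in electronic energy above the separated molecules at B3LYP-D3(BJ)/def2-SVP in the gas phase. The whole step comes with a -88.5 kcal/mol reaction energy at ωB97M-V/def2-TZVP//B3LYP-D3(BJ)/def2-SVP in the gas phase, in electronic energy, between the minima at the two ends of the path. The final entry on the board is a 21.6 kcal/mol barrier at ωB97M-V/def2-TZVP//B3LYP-D3(BJ)/def2-SVP in the gas phase, in electronic energy, above the complex of the two partners. The blind forecast of 11.5 kcal/mol for the barrier in electronic energy above the complex of the two partners at ωB97M-V/def2-TZVP//B3LYP-D3(BJ)/def2-SVP in the gas phase turned out 10.1 kcal/mol too low.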